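Start with what the structures hand you: `FC(F)(F)[C:3]([CH:9]=[C:2]=[O:8])=[O:6].C1C[C:10](=[O:4])CCO1>>FC(F)(F)[C:3]1=[CH:9][C:2](=[O:8])[O:4][C:10]2(CCOCC2)[O:6]1`. On the left stand two partners. In `[O:8]=[C:2]=[CH:9][C:3](=[O:6])C(F)(F)F` the trifluoromethyl group sits on C3, and C3 carries the carbonyl oxygen O6. Next to C3 stands C9, a carbon with one hydrogen; C9 is double-bonded to C2, and C2 is double-bonded in turn to O8. That gives you a ketene end joined to a ketone carbon. In `[O:4]=[C:10]1CCOCC1` the reacting carbon is C10, the carbonyl carbon of a six-membered ring, with O4 on it and a methylene group on either side. The ring oxygen lies two carbons away from C10 in each direction.

Now read the right-hand side. Which atoms are newly joined? O6 is bonded to C10, and O4 is bonded to C2. So two bonds form, O6-C10 and C2-O4, and nothing on the drawing breaks outright. Walk round the new ring: C3, C9, C2, O4, C10, O6, six atoms, with the trifluoromethyl group still on C3 and O8 still a carbonyl oxygen on C2. C10 now belongs to two rings, the new one and the one it started in, and it carries O4 and O6 in place of its carbonyl.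

What happens to the double bonds on the left? C10-O4 drops to a single bond, O6-C3 drops to a single bond, and C9-C2 drops to a single bond. And where does a new double bond appear? C3-C9 rises to a double bond, between the carbon with the trifluoromethyl group and the carbon with the hydrogen.

How high is the barrier to all this? No structure was relaxed in a solvent: each number there rests on single points at the gas-phase geometries and is set against the gas phase; energies are electronic, at B3LYP-D3(BJ)/def2-SVP, the barrier counted from the complex of the two partners; 0.5 kcal/mol or less counts as about the same. For this step the calculation finds a barrier of 4.2 kcal/mol in the gas phase. Acetonitrile raises the barrier by 0.4 kcal/mol in the conductor-like model and lowers it by 0.3 kcal/mol in SMD: both count as about the same as in the gas phase. Toluene raises the barrier by 0.2 kcal/mol in the conductor-like model and lowers it by 0.2 kcal/mol in SMD: both count as about the same as in the gas phase. Acetonitrile and toluene leave the barrier about where the other does, 0.2 kcal/mol apart, both in the conductor-like model. By charge is meant the IAO charge. The labelled atoms are C3, O6, C9, C2 and O8 of the open-chain reactant and C10 and O4 of the ring ketone, and at them O6-C10 forms, C2-O4 forms, C3-C9 rises to a double bond, and O6-C3, C9-C2 and C10-O4 each drop to a single bond. At the transition state the labelled atoms bear about as much charge, signs aside, as at the reactant end of the path. Take 100 steps computed alike whose labelled atoms bear about as much charge, signs aside, at the transition state: acetonitrile in the conductor-like model lowers the barrier in 46 of them, leaves it about the same in 36 and raises it in 18; this step is among the 36 with about the same barrier; in SMD acetonitrile leaves this step's barrier about the same.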